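`CC(C)(C)OC[C:8](C)=[O+:1][BH3-:7]`

Two bonds to deal with here: H7-C8 has to be made and B7-H7 has to be broken, and the drawing is `CC(C)(C)OC[C:8](C)=[O+:1][BH3-:7]>>CC(C)(C)OC[C@H:8](C)[O:1][BH2:7]`. As drawn, from left to right, this step is a hydride shift from boron to carbon in the Lewis adduct of a borane and a carbonyl compound. The left side is one molecule, built on a ketone: C8 carries a methyl group and a methylene, and that methylene leads through an ether oxygen to a tert-butyl group. The carbonyl oxygen O1 is double-bonded to C8, holds the positive formal charge and is tied to B7. B7 holds the negative formal charge and carries three hydrogens, H7 among them. The right side is also one molecule, a neutral one. H7 passes from B7 to C8, so H7-C8 is the new bond and B7-H7 is lost. C8-O1 drops to a single bond. C8 ends up with four different partners, namely the former H7, the methyl group, the methylene and O1, and the product is drawn as one defined stereoisomer at that carbon. O1 is a neutral oxygen linking C8 to B7, and B7 is a neutral boron with two hydrogens remaining. A reaction energy is the difference between the reactant and the product, each at its lowest located minimum; the comparison is of electronic energies in the gas phase; one set of geometries, optimised at B3LYP-D3(BJ)/def2-SVP, serves both levels. At M06-2X/def2-TZVP this step's reaction energy is -34.3 kcal/mol; at ωB97M-V/def2-TZVP it is -32.0 kcal/mol: the reaction energy shifts by +2.3 kcal/mol. In this class, with 253 steps counted, the shift has its median at +2.2 kcal/mol; +1.8 kcal/mol to +2.6 kcal/mol holds eight of ten; this step is among those counted and lies inside that span. As to a further step of the class, the reaction energy at ωB97M-V/def2-TZVP is estimated as the one at M06-2X/def2-TZVP plus 2.2 kcal/mol, allowing 0.4 kcal/mol, that span's farthest reach from its median; it is the shift's spread that the margin measures: how near either level comes to the true value is another matter. For this step the rule yields -34.3 kcal/mol plus 2.2 kcal/mol, that is -32.1 kcal/mol, where ωB97M-V/def2-TZVP gives -32.0 kcal/mol; 0.1 kcal/mol apart, inside the margin.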